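Read as drawn, the reaction is `Cc1ccc(/[C:4](=[CH:6]/[CH-:5][N+:3]#[C:9]C)[CH3:8])cc1>>Cc1ccc([C:4](/[CH:6]=[CH:5]\[N:3]=[CH:9]\C)=[CH2:8])cc1`. The step drawn here, read from left to right, is a [1,6] shift of hydrogen from a methyl group, cis to the dipole on the far carbon of the vinyl group, to the nitrile carbon of a C-vinyl nitrile ylide, giving a 2-azatriene. C8 is the methyl carbon that carries H8, and it is bonded to C4. C4 also bears a para-tolyl ring and is doubly bonded to C6. C6 carries one hydrogen and is joined to C5, which carries one hydrogen and the formal negative charge. N3, the neighbour of C5, carries the formal positive charge and is triply bonded to C9, whose other substituent is a methyl group. In the product, C9 bears the former H8 and that methyl group and is doubly bonded to N3, and neither N3 nor C5 carries a formal charge. H8 passes from C8 to C9: H8-C9 forms and H8-C8 breaks. C8-C4 rises to a double bond, which leaves C8 as a methylene end. C4-C6 drops to a single bond, and C6-C5 rises to a double bond. That double bond is drawn with C4 and N3 cis to each other, and at C9 the methyl group is drawn trans to C5. Barriers are told in electronic energy, at B3LYP-D3(BJ)/def2-SVP; barriers are heights above the reactant at its lowest located minimum; every structure stays as optimised in the gas phase; a solvent model changes the energy alone. From the gas phase to a conductor-like polarizable continuum model of toluene this step's barrier goes from 12.4 kcal/mol to 13.1 kcal/mol; the shift with the change of medium is +0.7 kcal/mol. Across the 166 steps counted in this class, a median shift of +0.6 kcal/mol is found, and a span of +0.4 kcal/mol to +0.8 kcal/mol for eight of ten; this step is one of the counted; it lies within that span. For a further step that belongs to this class, the estimate of the barrier in the conductor-like model of toluene is the value in the gas phase plus 0.6 kcal/mol; the margin that goes with the estimate is 0.2 kcal/mol (so far does the span reach from its median); what the margin covers is the shift's spread among the counted steps, not a model's error. Carried out on this step, the rule gives 12.4 kcal/mol plus 0.6 kcal/mol, that is 13.0 kcal/mol; computed in the conductor-like model of toluene, the barrier is 13.1 kcal/mol; the two lie 0.1 kcal/mol apart, inside the margin; without the 0.6 kcal/mol of the rule the gap is 0.7 kcal/mol.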